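`Nc1[nH]c(=O)c2n[cH:7][n:5](-[c:9]3[c:1]([F:2])cc(S(=O)(=O)N4CCCCC4)c[cH:6]3)[c:8]2[n:4]1`

A: The molecule has a fused bicycle, a six-membered ring sharing an edge with a five-membered ring. The six-membered ring carries a carbonyl group and an amino group, and N4 sits in it, bonded to the fusion carbon C8. A benzene ring hangs from N5 of the five-membered ring through the single bond N5-C9. Opposite C9, that benzene ring bears a sulfonyl group, and its sulfur is bonded to the nitrogen of a piperidine ring.

B: Let me see it.

A: `Nc1[nH]c(=O)c2n[cH:7][n:5](-[c:9]3[c:1]([F:2])cc(S(=O)(=O)N4CCCCC4)c[cH:6]3)[c:8]2[n:4]1`

B: What happens at N5-C9?

A: No bond forms or breaks: this is the passage of two joined aromatic rings through one plane.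

B: Where do the numbers come from?

A: The numbers come from OrbMol v2, a neural network potential.

B: Which atoms flank the moving bond, and how do they meet?

A: Around N5-C9, C8 belongs to a fused ring, C7 bears a hydrogen, C1 bears a fluorine and C6 bears a hydrogen. Going through the plane brings C8 past C6 and C7 past C1.

B: What about the other way through?

A: A second flat form, C8 beside C1, was left out.

B: Blind to every number, the forecaster reasoned that H7 against F2 makes a tight but electrostatically friendly contact, an acidic hydrogen meeting fluorine. It saw H6 lying beside the edge at C8 and N4, where a weak attraction to the nitrogen lone pair helps. It judged the omitted flat form much costlier, with F2 facing that lone pair and H7 facing H6. It took conjugation across N5-C9 as limited, since the lone pair of N5 belongs to its own aromatic ring, though the electron-poor sulfonylated ring still gains from overlap. It placed the strain mostly in F2 pressed against H7, and it reckoned fluorine too small to drive the rings toward perpendicular, which left a moderate twist. Finally it priced the passage as cheap, with the lost relief of strain partly repaid by conjugation and by both weak contacts.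

A: Now the calculation. The measure is electronic energy in the gas phase, the zero the starting form. It gives a 3.1 kcal/mol barrier. Only one starting conformer was followed.

B: How did the forecast fare on that figure?

A: For the barrier the guess was 1.1 kcal/mol, 2.0 kcal/mol too low.

B: How do the end points compare?

A: The two minima lie 0.1 kcal/mol apart, too little to call one the lower.

B: What do the rings do along the path?

A: The twist of one ring against the other is about 45° in the starting form, 0° at the top of the barrier and about 45° in the final form. The guess for the twist at the start, 41°, lay about 4° too narrow. The torsion angle C8-N5-C9-C1 measures 180° at the top of the barrier.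

B: What happens at the contacts and the moving bond?

A: Where C8 passes C6, N4···H6 closes to 2.12 Å at the top of the barrier. At the top of the barrier, where C7 meets C1, H7···F2 is down to 2.05 Å. At the top of the barrier N5-C9 comes to 1.42 Å; it is 1.41 Å in the starting form and 1.41 Å in the final form. The angle N5-C9-C6 is 121° at all three points.

B: What level of theory stands behind all this?

A: The potential imitates ωB97M-V/def2-TZVPD.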